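In the reaction `F/[CH:8]=[CH:1]/COC/[CH:3]=[CH:4]/[CH:7]=[CH2:5]>>F[C@@H:8]1[CH2:5][CH:7]=[CH:4][C@@H:3]2COC[C@H:1]21`, C8 carries a fluorine atom and one hydrogen, and its double-bond partner C1 carries one hydrogen and a methylene group. As drawn, from left to right, this step is an intramolecular Diels-Alder reaction. That methylene group begins a three-atom tether of methylene, ether oxygen and methylene, which ends on C3 and links the two unsaturated parts of the reactant `[CH2:5]=[CH:7]/[CH:4]=[CH:3]/COC/[CH:1]=[CH:8]/F`. On the other side of the tether lies the diene, C3=C4 joined through a single bond to C7=C5 in the order C3, C4, C7, C5. C3 bears the tether and one hydrogen, C4 and C7 bear one hydrogen each, and C5 is a methylene end with two hydrogens. The fluorine-bearing carbon C8 and the diene end C5 are the pair that carries no tether, and C1 and C3 are the pair that the tether links. Two bonds form: C5-C8 joins the methylene end of the diene to the fluorine-bearing carbon, and C3-C1 joins the two tether-bearing carbons. C8-C1 drops to a single bond, and so do C5-C7 and C4-C3, while C7-C4 rises to a double bond. No atom leaves, and the product `F[C@@H:8]1[CH2:5][CH:7]=[CH:4][C@@H:3]2COC[C@@H:1]12` is an isomer of the reactant. It contains a new six-membered carbocycle with one double bond, fused at C3-C1 to a five-membered ring that holds the ether oxygen. C8 now bears fluorine and one hydrogen, C5 two hydrogens, and C1 and C3 one hydrogen each; C8, C1 and C3 are stereocentres.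

On geometries from B3LYP-D3(BJ)/def2-SVP throughout: electronic energies in the gas phase, with barriers from the reactant at its lowest located minimum. From B3LYP-D3(BJ)/def2-SVP to B3LYP-D3(BJ)/def2-TZVP this step's barrier goes from 27.0 kcal/mol to 29.4 kcal/mol: by +2.4 kcal/mol. The 329 steps of its class computed alike show +2.9 kcal/mol in the median for that change, eight of ten between +1.6 kcal/mol and +4.2 kcal/mol: this step lies inside that span. The barrier at B3LYP-D3(BJ)/def2-SVP with the class's median added came within 1.3 kcal/mol of the barrier at B3LYP-D3(BJ)/def2-TZVP in eight of ten or more of these steps: allow for as much on a next step of the class. This step's own sum, 29.9 kcal/mol, misses its barrier at B3LYP-D3(BJ)/def2-TZVP by 0.5 kcal/mol: within the allowance.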